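In this case the forecaster could see the structures, the bonds that change, the level and the medium, and it could see no number of the calculation: no energy, no length and no bond order. The reaction as drawn is `C[n:3]1[n:5][n:9][c:7](-c2cccc(F)c2)[n:6]1>>C[N-:3][N+:6]#[C:7]c1cccc(F)c1.[N:5]#[N:9]`.

The step drawn here, read from left to right, is a loss of dinitrogen from a 2,5-disubstituted tetrazole to a nitrile imine.

Read from the left, the five-membered ring runs from N3 through N5, N9, C7 and N6 and back to N3. A methyl group stands on N3 and a fluorophenyl group on C7. Two ring bonds break, C7-N9 and N3-N5. N5 and N9 stay joined and leave as dinitrogen, `N#N`. The remaining three atoms, N3, N6 and C7, make up the chain of `C[N-:3][N+:6]#[C:7]c1cccc(F)c1`, drawn with a negative formal charge on N3, a positive formal charge on N6 and a triple bond between N6 and C7. N6 keeps its bonds to N3 and C7 on both sides of the arrow. The methyl group and the fluorophenyl group stay where they are in the drawing.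

From these structures one would expect the barrier to turn on the ring itself. The forecaster reasoned that the height would be set chiefly by the delocalized ring to which both breaking bonds belonged. It judged that the fluorophenyl group and the methyl group would change that picture only slightly. The forecaster expected the two ring bonds to stretch unequally at the transition state. It mistook C7-N9 for the intrinsically weaker bond, though a nitrogen-nitrogen bond is normally weaker than a comparable carbon-nitrogen bond, and it reasoned that C7 would gain most from rehybridizing toward the linear nitrile imine. It concluded that C7-N9 would be stretched further at the transition state and that N3-N5 would lag. The forecaster pictured both bonds stretched past their equilibrium values with the dinitrogen still unfinished, and it concluded that the transition state would be central.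

Now the calculation. The transition state of the step has a single imaginary frequency of 407i cm-1. The path has a single stage.

The height of that saddle point is the next question. Barriers are counted from the minimum at the reactant end of the path; unless something else is named they are given in electronic energy, in the gas phase, at ωB97M-V/def2-TZVP//B3LYP-D3(BJ)/def2-SVP. For this step the calculation gives a barrier in electronic energy above the minimum at the reactant end of the path at ωB97M-V/def2-TZVP//B3LYP-D3(BJ)/def2-SVP in the gas phase that comes to 52.3 kcal/mol. The blind forecast of 42.0 kcal/mol for the barrier in electronic energy above the minimum at the reactant end of the path at ωB97M-V/def2-TZVP//B3LYP-D3(BJ)/def2-SVP in the gas phase was 10.3 kcal/mol too low. For the step as a whole there is a reaction energy in electronic energy between the minima at the two ends of the path at ωB97M-V/def2-TZVP//B3LYP-D3(BJ)/def2-SVP in the gas phase that comes to 28.7 kcal/mol.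

The geometry comes next, beginning with the carbon-nitrogen bond of the two. The ring has C7-N9 at 1.36 Å at the reactant end of the path, and the optimised saddle point has C7-N9 at 1.83 Å at the transition state. The forecast of 2.10 Å for C7-N9 was 0.27 Å too long. The other breaking bond appears in the same two structures with N3-N5 at 1.33 Å at the reactant end of the path and N3-N5 at 2.17 Å at the transition state. The forecast of 1.85 Å for N3-N5 was 0.32 Å too short.

Lengths describe one frozen geometry, and the motion across the saddle point adds a further view. Of the stretching of the two breaking bonds in the imaginary mode, C7-N9 makes up 80%.

Electronic structure gives a third view of the same point. By bond order is meant the Wiberg bond order in the IAO basis, by charge the IAO charge, at B3LYP-D3(BJ)/def2-SVP. The bond order of C7-N9 at the transition state, 0.50, is larger than that of N3-N5, 0.32. Of the bonds that survive into the products, the saddle point has a C7-N6 bond order of 1.85 at the transition state and an N5-N9 bond order of 2.53.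

Charges come next, beginning with the atom that bears the negative formal charge in the drawn product. The path shows N3 with a charge of 0.15 e at the reactant end of the path and N3 with a charge of -0.17 e at the transition state. The leaving unit has N9 with a charge of -0.22 e at the reactant end of the path and N9 with a charge of -0.06 e at the transition state.

How far along the path does the saddle point stand? C7-N9 has covered 63% of the way to its product bond order, and N3-N5 has covered 75% of the way to its product bond order. The two breaking bonds have made 69% of their change in bond order on average. The blind forecast that the transition state would be central does not hold: the transition state is late.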